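Take nothing on trust here, beginning with the ring itself. At the reactant end of the path stands `C=[C:8]1[N:3](C)[C:4](=O)[CH:7]1N`, a ring of four atoms as drawn: N3, C4, C7 and C8. N3 carries a methyl group, C4 carries the carbonyl oxygen, C7 carries an amino group and one hydrogen, and C8 carries a methylene group outside the ring. The products are `N[CH:7]=[C:4]=O` and `C=[C:8]=[N:3]C`. Reading one side against the other, C7-C8 breaks and N3-C4 breaks, and these two bonds stand opposite each other in the ring. The other two ring bonds stay and end up inside the fragments: C7-C4 rises to a double bond in the piece that keeps the oxygen, and N3-C8 rises to a double bond in the piece that keeps the methyl group.

What has to be known, then? How high does the energy stand along the way? Where on the path does the transition state lie? How far has each of the two breaking bonds come when the molecule reaches it? The drawing answers none of these.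

Two conventions must be fixed, or the numbers mean nothing. For the bonds, charges are IAO charges and bond orders are Wiberg bond orders in the IAO basis. For the energies, what follows is electronic energy at B3LYP-D3(BJ)/def2-SVP in the gas phase wherever nothing else is named, with each barrier counted from the minimum at the reactant end of the path.

Now to the path. The thing to look at is the pair of breaking bonds, each with its length and its bond order, and the energy that goes with them. In the calculation, at 51% of the stretch of the path in which the bonds change the electronic energy at B3LYP-D3(BJ)/def2-SVP in the gas phase is 60.7 kcal/mol above the minimum at the reactant end of the path, with C7-C8 at 2.42 Å (bond order 0.39), N3-C4 at 1.50 Å (0.86).

Is this point the top of the path or is the top still to come? On that, the transition state comes at 61% of the stretch of the path in which the bonds change. A sceptic also asks how this place is to be judged by the bonds themselves, and here judged by how far the bond changes have come, the transition state is late. At that place the reacting atoms form a ring of four atoms. Do the two bonds stand at the same degree of change there? The computed bond orders say that at the transition state, C7-C8 is further along than N3-C4. Is there any resting place between the two ends? According to the computed profile, the path has a single stage.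

Each bond also has a mark of its own on the path. For one of them, C7-C8 is half changed at 44% of the stretch of the path in which the bonds change. For the other, N3-C4 is half changed at 66% of that stretch.

What does the molecule look like beyond the top? The same two distances and bond orders are the things to read again, along with the energy. On the product side, at 75% of the stretch of the path in which the bonds change the electronic energy at B3LYP-D3(BJ)/def2-SVP in the gas phase is 61.6 kcal/mol above the minimum at the reactant end of the path, with C7-C8 at 2.78 Å (bond order 0.02), N3-C4 at 1.79 Å (0.45).

There remains the height of the top itself, the one number that a reader of structures wants in the end. The path's own level yields a barrier in electronic energy above the minimum at the reactant end of the path at B3LYP-D3(BJ)/def2-SVP in the gas phase that comes to 68.9 kcal/mol. How much does that figure depend on the method? A single-point energy on the same geometries returns a barrier in electronic energy above the minimum at the reactant end of the path at ωB97M-V/def2-TZVP//B3LYP-D3(BJ)/def2-SVP in the gas phase that comes to 76.0 kcal/mol.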